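In `CC(C)(C)/[C:10](=[CH:6]/[CH-:8][N+:2]#[C:5]C)[CH3:3]>>CC(C)(C)[C:10](/[CH:6]=[CH:8]\[N:2]=[CH:5]\C)=[CH2:3]` the bond H3-C3 has to break and the bond H3-C5 has to form. The step drawn here, read from left to right, is a [1,6] shift of hydrogen from a methyl group, cis to the dipole on the far carbon of the vinyl group, to the nitrile carbon of a C-vinyl nitrile ylide, giving a 2-azatriene.

On the left, C3 is a methyl carbon on C10, and C10 also carries the tert-butyl group and is doubly bound to C6. C6 is joined to C8, which bears the formal negative charge, and C8 is joined to the positively charged nitrogen N2, which is triple-bonded to C5 and its methyl group. On the right, C3 is a methylene end: C3-C10 rises to a double bond, C10-C6 drops to a single bond, and C6-C8 rises to a double bond. The triple bond from nitrogen to the nitrile carbon is a double bond in the product, that carbon carries H3 beside its methyl group, and neither formal charge remains. The heavy atoms keep their connections throughout.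

The saddle point and the minima on both sides were optimised at B3LYP-D3(BJ)/def2-SVP, and the other two levels, B3LYP/6-31G(d) and ωB97X-D/def2-TZVP, are single points on those geometries. How high is the barrier for carrying H3 from C3 to C5? What reaction energy goes with the step? By how much does the barrier differ from level to level?

The setting, unless another is named: electronic energy, B3LYP-D3(BJ)/def2-SVP, the gas phase, with a barrier measured from the reactant at its lowest located minimum. The transfer of H3 from C3 to C5 has a barrier of 12.8 kcal/mol above the reactant at its lowest located minimum, in electronic energy at B3LYP-D3(BJ)/def2-SVP in the gas phase. The first of the single-point levels yields a barrier of 15.1 kcal/mol above the reactant at its lowest located minimum, in electronic energy at B3LYP/6-31G(d)//B3LYP-D3(BJ)/def2-SVP in the gas phase. The second of them yields a barrier of 14.6 kcal/mol above the reactant at its lowest located minimum, in electronic energy at ωB97X-D/def2-TZVP//B3LYP-D3(BJ)/def2-SVP in the gas phase.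

Now the two ends of the path. The level of the geometries returns a -20.4 kcal/mol reaction energy between the reactant and the product, each at its lowest located minimum, in electronic energy at B3LYP-D3(BJ)/def2-SVP in the gas phase. The first single-point level assigns the step a -21.2 kcal/mol reaction energy between the reactant and the product, each at its lowest located minimum, in electronic energy at B3LYP/6-31G(d)//B3LYP-D3(BJ)/def2-SVP in the gas phase. The second assigns it a -22.5 kcal/mol reaction energy between the reactant and the product, each at its lowest located minimum, in electronic energy at ωB97X-D/def2-TZVP//B3LYP-D3(BJ)/def2-SVP in the gas phase.

The last question concerns the barrier alone, set against the level of the geometries, with the two single-point levels in the same order. Going from B3LYP-D3(BJ)/def2-SVP to B3LYP/6-31G(d)//B3LYP-D3(BJ)/def2-SVP, in electronic energy in the gas phase, raises the barrier, counted from the reactant at its lowest located minimum, by 2.3 kcal/mol. For the second single-point level, going from B3LYP-D3(BJ)/def2-SVP to ωB97X-D/def2-TZVP//B3LYP-D3(BJ)/def2-SVP, in electronic energy in the gas phase, raises the barrier, counted from the reactant at its lowest located minimum, by 1.8 kcal/mol.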